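In `FC(F)c1cccc[n:4]1`, N4 is the nitrogen of a six-membered pyridine ring, and the ring carbon next to it carries a difluoromethyl group. In `C[C:7](=[O:9])[O:3][OH:6]`, O6 bears H6 and is bonded to O3, which stands on C7; this carbon also carries a methyl group and the double-bonded O9. The step as drawn is `FC(F)c1cccc[n:4]1.C[C:7](=[O:9])[O:3][OH:6]>>FC(F)c1cccc[n+:4]1[O-:6].C[C:7]([OH:9])=[O:3]`. As drawn, from left to right, this step is an oxidation of a pyridine at nitrogen to its N-oxide by a peracid. N4 bears only its two ring neighbours at the start, and O6 is the oxygen that it receives. N4-O6 forms, and O6-O3 breaks. O6-H6 breaks as well, and H6-O9 forms, which places H6 on the oxygen drawn as the carbonyl oxygen of the peracid. At C7, the C7-O9 bond drops to a single bond, and O3-C7 rises to a double bond. The products are `[O-:6][n+:4]1ccccc1C(F)F`, in which N4 bears a formal positive charge and O6 a formal negative charge, and the carboxylic acid `C[C:7](=[O:3])[OH:9]`, in which O9 is the hydroxyl oxygen. The geometries come from B3LYP-D3(BJ)/def2-SVP; the barriers, electronic energies in the gas phase, count from the separated molecules. -3.7 kcal/mol: by so much this step's barrier moves from M06-2X/def2-TZVP, 28.4 kcal/mol, to ωB97M-V/def2-TZVP, 24.7 kcal/mol. In its class 58 steps are computed alike, median move -3.8 kcal/mol; between -4.0 kcal/mol and -3.6 kcal/mol fall eight of ten moves: this step lies inside that span. On a next step computed alike the M06-2X/def2-TZVP barrier and the class's median together estimate the barrier that ωB97M-V/def2-TZVP would give, allowance 0.2 kcal/mol: in eight of ten cases or more a counted step stayed within the allowance. If nothing is added, this step's barrier at M06-2X/def2-TZVP is 3.7 kcal/mol off the one at ωB97M-V/def2-TZVP; the sum with the median, 24.6 kcal/mol, is 0.1 kcal/mol off, within the allowance. The 58 steps counted include this step.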